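`CC(C)(c1ccco1)[C:2]#[CH:8].C[BH:4]C>>CC(C)(c1ccco1)[C:2](=[CH2:8])[B:4](C)C`

`CC(C)(C1CC1)[C:2]#[CH:8].C[BH:4]C>>CC(C)(C1CC1)[C:2](=[CH2:8])[B:4](C)C`

The pair shown is made of two reactions of a single class: each time, from left to right as drawn, a hydroboration of an alkyne by a free monomeric borane, boron and hydrogen adding to one side over four centres.

One swap between the two drawings: where the 2-furyl member carries a 2-furyl group, the cyclopropyl member carries a cyclopropyl group. The 2-furyl group is a five-membered ring of four carbons and one oxygen, joined through the carbon beside that oxygen; the cyclopropyl group is a three-membered ring of carbon alone. Left-hand side, each member: two separate molecules, a terminal alkyne and dimethylborane. Right-hand side, each member: one molecule, an alkenylborane with a methylene end. Now the atoms, same labels in both members: C2 is the inner alkyne carbon, C8 the terminal one, B4 the boron of dimethylborane, H4 the hydrogen on that boron. New bonds on the right-hand side: C2-B4 and C8-H4. Gone from the left-hand side: B4-H4. And C2-C8, triple on the left-hand side, is double on the right-hand side. The swapped group is bonded to the quaternary carbon next to C2, so one carbon stands between the group and C2, on both sides of each reaction.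

Reactants and products keep the structures optimised at B3LYP-D3(BJ)/def2-SVP, at whichever level their energy is computed; a reaction energy is, for both members, the difference between the separate, relaxed molecules of the two sides, left-hand side subtracted from right-hand side; a difference of 1.0 kcal/mol or less is too close to call; above that, the lower reaction energy is the more negative or less positive one; neither the kind of energy nor the medium changes: each number is an electronic reaction energy in the gas phase.

At M06-2X/def2-TZVP, -46.4 kcal/mol is computed as the reaction energy of the 2-furyl member, -41.4 kcal/mol as that of the cyclopropyl member; the two differ by 5.0 kcal/mol, with the 2-furyl member the lower.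

At ωB97M-V/def2-TZVP the 2-furyl member shows a reaction energy of -48.3 kcal/mol, the cyclopropyl member one of -43.3 kcal/mol, so that the 2-furyl member lies 5.0 kcal/mol lower.

On paper, the cyclopropyl member's reaction forwards and the 2-furyl member's backwards add up to an exchange, whose energy is the cyclopropyl member's reaction energy less the 2-furyl member's.

Putting ωB97M-V/def2-TZVP in place of M06-2X/def2-TZVP shifts the 2-furyl member's reaction energy by -1.9 kcal/mol and the cyclopropyl member's by -1.9 kcal/mol: the difference stays at +5.0 kcal/mol, the same to the tenth.

For 90 counted pairs from 68 reactions of the class, by size, reaction energies shift by 1.8 kcal/mol in the median and differences change by 0.2 kcal/mol; eight in ten differences change by no more than 0.4 kcal/mol; ranking is possible at M06-2X/def2-TZVP for 56 pairs: at ωB97M-V/def2-TZVP the ranking comes out the same in 56, opposite in none, too close to call in none; this pair was itself counted for the class.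

On a further pair from this class, take the difference at ωB97M-V/def2-TZVP to be its value at M06-2X/def2-TZVP: within 0.4 kcal/mol of that value eight times out of ten; the lower member stays the lower in 56 of 56 pairs that can be ranked; a difference changes by 0.2 kcal/mol in the median, a reaction energy on its own shifts by 1.8 kcal/mol: at least twice as much; agreement between the two settings is counted; the accuracy of either level is a separate matter.

In this pair the difference is the same to the tenth at both settings, within the rule's 0.4 kcal/mol; and the 2-furyl member keeps the lower reaction energy from M06-2X/def2-TZVP to ωB97M-V/def2-TZVP.

How often such an estimate holds was counted on some computed cases of the class; for further cases it may hold less often.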